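Let us put both partners on the board and read them as drawn. The first is `Br[C:4]#[N+:1][O-:2]`: a bromine sits on C4, C4 is triply bonded to N1, N1 carries the formal positive charge, and O2 at the end carries the negative one. The second is `CC(=O)/[CH:8]=[CH:9]/N(C)C`: an alkene whose C8 bears an acetyl group and whose C9 bears a dimethylamino group, the two groups trans across the double bond.

Now the product, `CC(=O)[C@H:8]1[C:4](Br)=[N:1][O:2][C@@H:9]1N(C)C`. It holds a ring of five atoms, made of C8, C4, N1, O2 and C9. Two bonds form: C4-C8 is a new bond between the bromine-bearing carbon and the acetyl-bearing carbon, and O2-C9 is a new bond between the oxygen terminus and the carbon that carries the amine. As drawn, C4-N1 goes from triple to double, and C8-C9 drops to a single bond. At the transition state the reacting atoms form a ring of five atoms, and the carbonyl of the acetyl group is s-cis to the reacting C8-C9 double bond.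

What do we want to know? How high is the barrier? Where do the two forming bonds stand near the top of the path? Do they change together or one after the other? And what is left to do near the product end?

Two conventions, so that we all read the numbers alike. For the energies, barriers are counted from the complex of the two partners; unless something else is named they are given in electronic energy, in the gas phase, at B3LYP-D3(BJ)/def2-SVP. For the bonds, the bond orders are of Wiberg's kind, in the IAO basis.

The height comes out as a barrier of 10.7 kcal/mol in electronic energy above the complex of the two partners at B3LYP-D3(BJ)/def2-SVP in the gas phase. With the other functional on the same geometry we get a barrier of 14.9 kcal/mol in electronic energy above the complex of the two partners at ωB97M-V/def2-TZVP//B3LYP-D3(BJ)/def2-SVP in the gas phase.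

Now we walk along the path from the reactant end, keeping an eye on the two contacts across the gap, carbon to carbon on one side and oxygen to carbon on the other. In the calculation, at 25% of the stretch of the path in which the bonds change the electronic energy at B3LYP-D3(BJ)/def2-SVP in the gas phase is 10.6 kcal/mol above the complex of the two partners, with C4-C8 at 2.20 Å (bond order 0.31), O2-C9 at 2.59 Å (0.13).

That brings up the question of sequence, which we leave to the computed path as a whole. On the sequence, along the path C4-C8 changes before O2-C9.

Next we move to the product end and look at the same two bonds again, now as members of the ring, along with the energy there. The computed path shows that at 98% of the stretch of the path in which the bonds change the electronic energy at B3LYP-D3(BJ)/def2-SVP in the gas phase is 26.7 kcal/mol below the complex of the two partners, with C4-C8 at 1.53 Å (bond order 0.96), O2-C9 at 1.62 Å (0.74).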